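What could the forecaster see, and what could it not? It had the structures and the list of bonds that change. It had no number of the calculation. The reaction as drawn is `CCC[C:7](/[CH:3]=[C:6](/C)[O:2][C:1](C)=O)=[N:4]\C>>CCC/[C:7](=[CH:3]/[C:6](C)=[O:2])[N:4](C)[C:1](C)=O`.

As drawn, from left to right, this step is a 1,5-shift of an acyl group from oxygen to nitrogen.

What can be read off the drawing? On the left, C1 of the acetyl group sits on O2, and O2 sits on C6. The chain runs on through C3 to C7, and C7 holds N4 by a double bond. On the right, N4 carries C1 beside its methyl group, and O2 is a carbonyl oxygen on C6. So N4-C1 forms and O2-C1 breaks. C7-C3 and C6-O2 each rise to a double bond, while N4-C7 and C3-C6 each drop to a single bond.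

From these structures the forecaster reasoned that the lone pair on N4 could swing toward C1. It pictured C1, O2, C6, C3, C7 and N4 in one cyclic transition state. The forecaster argued that this arrangement would need no true intermediate. The step should run downhill, with a ketone and an amide in place of an enol ester and an imine. The forecaster concluded that the transition state would lie early because the step should release energy and the lone pair on N4 should already be in position. N4-C1 should still be long there, and O2-C1 should be stretched only slightly beyond an ordinary ester length. From all this the forecaster guessed one value for the barrier and one length for each of the two bonds.

Each of those claims needs a number of its own, and the height of the climb comes first. An energy means little until its terms are fixed: energies are given in free energy (low modes after Grimme, 1 M) at ωB97M-V/def2-TZVP//B3LYP-D3(BJ)/def2-SVP in the gas phase, unless something else is named, and a barrier is counted from the reactant at its lowest located minimum. For the step as drawn the calculation gives a barrier in free energy (low modes after Grimme, 1 M) above the reactant at its lowest located minimum at ωB97M-V/def2-TZVP//B3LYP-D3(BJ)/def2-SVP in the gas phase that comes to 8.7 kcal/mol.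

The blind forecast of 21.0 kcal/mol for the barrier in free energy (low modes after Grimme, 1 M) above the reactant at its lowest located minimum at ωB97M-V/def2-TZVP//B3LYP-D3(BJ)/def2-SVP in the gas phase came out 12.3 kcal/mol too high.

And how do the two sides of the equation compare? Here the calculation puts a reaction energy in free energy (low modes after Grimme, 1 M) between the separate, relaxed molecules of the two sides at ωB97M-V/def2-TZVP//B3LYP-D3(BJ)/def2-SVP in the gas phase that comes to -10.1 kcal/mol.

What, then, are the distances at the top of the climb? The new bond needs a yardstick, and the path supplies N4-C1 at 1.39 Å at the product end of the path. Against that the optimised structure has N4-C1 at 1.87 Å at the transition state. The forecast of 2.00 Å for N4-C1 came out 0.13 Å too long, which counts as a hit.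

The old bond comes next, and the path has O2-C1 at 1.37 Å at the reactant end of the path and O2-C1 at 1.51 Å at the transition state. The forecast of 1.80 Å for O2-C1 came out 0.29 Å too long.

A distance alone cannot say how far a bond has changed, so two further measures are needed. The charges are IAO charges and the bond orders are of Wiberg's kind, in the IAO basis, at B3LYP-D3(BJ)/def2-SVP.

What happens on the atoms of the exchange? The calculation sets N4 with a charge of -0.30 e at the reactant end of the path beside N4 with a charge of -0.20 e at the transition state. The oxygen pair is O2 with a charge of -0.32 e at the reactant end of the path and O2 with a charge of -0.36 e at the transition state. The acetyl carbon has C1 with a charge of 0.55 e at the reactant end of the path and C1 with a charge of 0.51 e at the transition state.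

And the bonds themselves? The two that are exchanged show an N4-C1 bond order of 0.44 and an O2-C1 bond order of 0.73. Along the chain the optimised structure carries a C7-C3 bond order of 1.19 and a C6-O2 bond order of 1.19. The remaining pair stands at an N4-C7 bond order of 1.62 and a C3-C6 bond order of 1.55.

How far along the way is all this? N4-C1 has made 37% of its change in bond order, and O2-C1 has made 27% of its change in bond order. The two forming and breaking bonds have made 32% of their change in bond order on average, and the calculation adds a synchronicity of 0.85 at the transition state. The blind forecast that the transition state would be early holds: this is an early transition state.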